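I start at the reactant end of the path, with the ring still closed. Here is the reaction as drawn: `C[C:3]1=[CH:2][C@H:8](c2ncco2)[O:5]1>>C[C:3](/[CH:2]=[CH:8]\c1ncco1)=[O:5]`. I read the left side. It has a four-membered ring of three carbons and one oxygen. I walk round it. C3 carries the methyl group and holds a double bond to C2. C2 carries one hydrogen and a single bond to C8. C8 carries one hydrogen and a single bond to O5. O5 closes the ring back to C3. The other ring of the molecule is five-membered, with one oxygen and one nitrogen in it. It hangs on C8. Now I read the right side. The four-membered ring is gone. C3 still carries the methyl group, and O5 is bonded to C3 alone. C2 and C8 stand in an open chain, and the five-membered ring is still on C8.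

As drawn, from left to right, this step is a four-electron ring opening of a 2H-oxete.

I list the changes bond by bond. O5-C8 breaks. O5-C3 rises to a double bond. C2-C8 rises to a double bond. C3-C2 drops to a single bond. No new bond joins two atoms that were apart. That leaves me with plain questions about the path. Does it run through a single stage or through several? The path has a single stage.

I fix my terms now. What follows is electronic energy at B3LYP-D3(BJ)/def2-SVP in the gas phase wherever nothing else is named, with each barrier counted from the minimum at the reactant end of the path. And by bond order is meant the Wiberg bond order in the IAO basis.

Now I follow the path. The bond to watch is O5-C8. 6% into the stretch of the path in which the bonds change, the electronic energy at B3LYP-D3(BJ)/def2-SVP in the gas phase stands at 6.5 kcal/mol above the minimum at the reactant end of the path; O5-C8 is 1.63 Å long (bond order 0.82). I stay with O5-C8 and go on along the stretch. 50% into that stretch the energy stands at 23.2 kcal/mol; O5-C8 is 1.96 Å long (bond order 0.59). At 50% of that stretch the path is not yet at its end: the energy there lies 52.5 kcal/mol above the minimum at the product end of the path. The calculation gives a reaction energy of -29.3 kcal/mol in electronic energy between the minima at the two ends of the path at B3LYP-D3(BJ)/def2-SVP in the gas phase.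

Where does the transition state lie? The transition state lies at 61% of the stretch of the path in which the bonds change. Judged by how far the bond changes have come, the transition state is central.

And O5-C8, at what point of the stretch does its change reach the midpoint? O5-C8 reaches half of its change at 59% of the stretch of the path in which the bonds change.

How high is the saddle point? The climb comes out as a 24.7 kcal/mol barrier in electronic energy above the minimum at the reactant end of the path at B3LYP-D3(BJ)/def2-SVP in the gas phase. Beside it, the calculation places a 30.2 kcal/mol barrier in electronic energy above the minimum at the reactant end of the path at ωB97M-V/def2-TZVP//B3LYP-D3(BJ)/def2-SVP in the gas phase.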